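`[CH:2]#[N+:9][CH2-:3].COC(=O)c1ccc([C:4]#[C:6]C)cc1`

Which groups stand at the atoms that react? C4 carries a benzene ring with a methyl ester group para to it, C6 carries a methyl group, C2 carries one hydrogen and C3 carries two hydrogens: `[CH:2]#[N+:9][CH2-:3].COC(=O)c1ccc([C:4]#[C:6]C)cc1>>COC(=O)c1ccc([C:4]2=[C:6](C)[CH2:3][N:9]=[CH:2]2)cc1`.

The step drawn here, read from left to right, is a 1,3-dipolar cycloaddition of a nitrile ylide to an alkyne.

What is each molecule on the left? The nitrile ylide `[CH:2]#[N+:9][CH2-:3]` is an open chain of three heavy atoms with N9 in the middle. N9 bears the formal positive charge and C3, a methylene end, bears the formal negative charge, while C2 is triple-bonded to N9. The alkyne `COC(=O)c1ccc([C:4]#[C:6]C)cc1` has its triple bond between C4 and C6, and neither of these two carbons bears a hydrogen.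

Which bonds are new on the product side? Two bonds form. C2-C4 joins the hydrogen-bearing end of the ylide to the alkyne carbon with the benzene ring, and C3-C6 joins the methylene end to the alkyne carbon with the methyl group.

Which bonds are gone? No bond breaks as drawn, but both triple bonds are gone. C4-C6 is a double bond on the product side, and C2 and N9 are joined there by a double bond.

What is the molecule on the right? The product `COC(=O)c1ccc([C:4]2=[C:6](C)[CH2:3][N:9]=[CH:2]2)cc1` carries no formal charge and holds a ring of five atoms, which runs C4, C6, C3, N9, C2 and back to C4. C3, with its two hydrogens, is the one ring atom without a double bond.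

The geometries come from B3LYP-D3(BJ)/def2-SVP and stay the same at both levels; a reaction energy is the difference between the separate, relaxed molecules of the two sides; the comparison is of electronic energies in the gas phase. The reaction energy of this step is -89.2 kcal/mol at B3LYP-D3(BJ)/def2-SVP, -93.2 kcal/mol at ωB97M-V/def2-TZVP; that is a shift of -4.0 kcal/mol. For this class (296 counted steps), the median shift is -2.9 kcal/mol, with eight of ten between -4.5 kcal/mol and -2.2 kcal/mol; among those counted, this step lies inside that span. For a further step in this class, the class's rule gives that step's reaction energy at ωB97M-V/def2-TZVP as the one at B3LYP-D3(BJ)/def2-SVP less 2.9 kcal/mol; 1.6 kcal/mol is the margin, as far as that span reaches from the median; that margin is on the change of level alone. On this step: -89.2 kcal/mol less 2.9 kcal/mol gives -92.1 kcal/mol, against -93.2 kcal/mol at ωB97M-V/def2-TZVP; the two values lie 1.1 kcal/mol apart, inside the margin.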